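I start with what is drawn. The diazo compound `CC(=O)[CH:9]=[N+:2]=[N-:3]` has an acetyl group on C9, and C9 also keeps one hydrogen. Next to C9 stands N2, then the terminal N3. N2 bears the positive formal charge and N3 the negative one. The alkene `C[C:4](CO)=[CH2:6]` has two unlike ends. C4 carries a methyl group and a hydroxymethyl group. C6 is a bare methylene end. Each end of the diazo unit can meet either end of the alkene.

Two bonds form on every path, and each product is a five-membered ring. C4-C6 drops to a single bond. C9-N2 drops to a single bond.

Now the fork. Path 3 joins C9 to C4 and N3 to C6, giving `CC(=O)[C@@H:9]1[N:2]=[N:3][CH2:6][C@@:4]1(C)CO`. Path 2 joins C9 to C6 and N3 to C4, giving `CC(=O)[C@@H:9]1[CH2:6][C@:4](C)(CO)[N:3]=[N:2]1`. Path 1 makes those same bonds and gives `CC(=O)[C@@H:9]1[CH2:6][C@@:4](C)(CO)[N:3]=[N:2]1`, with the opposite configuration at C4. Path 4 makes the bonds of path 3 and gives `CC(=O)[C@H:9]1[N:2]=[N:3][CH2:6][C@@:4]1(C)CO`, with the opposite configuration at C9. I note one shared shape: in each transition state the acetyl carbonyl group is s-trans to the reacting C9-N2 double bond, and the reacting atoms form a ring of five atoms.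

Here I take up the reasoning of a forecaster who had only the structures. The forecaster reasoned that the acetyl group would draw electron density off C9. It expected C9 to bond to the terminal methylene C6 and N3 to close onto C4. It reasoned that a bond from C9 to the substituted C4 would raise the barriers of path 3 and path 4 above the other pair. The forecaster thought that a hydroxyl group near the acetyl oxygen would steady the approach. It judged that path 2 and path 4 would bring the hydroxymethyl group to the acetyl side. It thought that the penalty of the reversed pairing would outweigh that help. The forecaster expected that the barriers would rise from path 2 through path 1 and path 4 to path 3.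

Barriers are counted from the separated molecules; unless something else is named they are given in electronic energy, in the gas phase, at ωB97M-V/def2-TZVP//B3LYP-D3(BJ)/def2-SVP. On the sequence of the four paths, the blind forecast that the barriers would rise in the order path 2, path 1, path 4 and path 3 stays open: the calculation does not settle it: in rising order of the barrier in electronic energy above the separated molecules at ωB97M-V/def2-TZVP//B3LYP-D3(BJ)/def2-SVP in the gas phase: path 1, 19.2 kcal/mol, and path 2, 19.2 kcal/mol, and path 4, 19.6 kcal/mol, and path 3, 19.7 kcal/mol, about the same.

I open the transition states one at a time. Bond orders are Wiberg bond orders in the IAO basis, at B3LYP-D3(BJ)/def2-SVP.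

Path 3 comes first. Its forming bonds show lengths of 2.27 Å for C9-C4 and 2.14 Å for N3-C6 at the transition state of path 3. I read a synchronicity of 0.94 at the transition state of path 3. On average the two forming bonds stand at 37% of their change in bond order at the transition state of path 3. I commit to that and check the pair: at the transition state of path 3, N3-C6 and C9-C4 are about equally far along.

Path 2 is next. Its forming bonds show lengths of 2.23 Å for C9-C6 and 2.26 Å for N3-C4 at the transition state of path 2. I read a synchronicity of 0.93 at the transition state of path 2. On average the two forming bonds stand at 34% of their change in bond order at the transition state of path 2. For this pair, C9-C6 and N3-C4 are about equally far along at the transition state of path 2.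

Now path 1, with the same pairing of atoms. Its forming bonds show lengths of 2.21 Å for C9-C6 and 2.21 Å for N3-C4 at the transition state of path 1. I note a synchronicity of 0.94 at the transition state of path 1. On average the two forming bonds stand at 35% of their change in bond order at the transition state of path 1. The pair again: at the transition state of path 1, C9-C6 and N3-C4 are about equally far along.

Path 4 remains. Its forming bonds show lengths of 2.29 Å for C9-C4 and 2.14 Å for N3-C6 at the transition state of path 4. I note a synchronicity of 0.94 at the transition state of path 4. On average the two forming bonds stand at 37% of their change in bond order at the transition state of path 4. For the last pair, N3-C6 and C9-C4 are about equally far along at the transition state of path 4.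

Where do these saddle points sit on the way to the products? The transition state is early in all four paths.

I go back to the energies and take path 1 and path 2 head on. The barrier in electronic energy above the separated molecules at ωB97M-V/def2-TZVP//B3LYP-D3(BJ)/def2-SVP in the gas phase of path 1 and that of path 2 lie 0.0 kcal/mol apart, which counts as about the same. Path 1 and path 2 lie too close to name a winner. For the whole series I write down a range of 0.5 kcal/mol between the lowest and the highest value of the barrier in electronic energy above the separated molecules at ωB97M-V/def2-TZVP//B3LYP-D3(BJ)/def2-SVP in the gas phase in the series.

Now the products. In rising order of the reaction energy in electronic energy between the separate, relaxed molecules of the two sides at ωB97M-V/def2-TZVP//B3LYP-D3(BJ)/def2-SVP in the gas phase: path 1, -36.6 kcal/mol; path 2, -35.5 kcal/mol; path 3, -33.7 kcal/mol; path 4, -32.4 kcal/mol.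

One last look at the barriers, path by path. Path 3 has a barrier of 12.9 kcal/mol in electronic energy above the separated molecules at B3LYP-D3(BJ)/def2-SVP in the gas phase on path 3. Path 2 comes to a barrier of 13.7 kcal/mol in electronic energy above the separated molecules at B3LYP-D3(BJ)/def2-SVP in the gas phase on path 2. Path 1 shows a barrier of 15.5 kcal/mol in electronic energy above the separated molecules at B3LYP-D3(BJ)/def2-SVP in the gas phase on path 1. Path 4 has a barrier of 13.1 kcal/mol in electronic energy above the separated molecules at B3LYP-D3(BJ)/def2-SVP in the gas phase on path 4.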